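In the reactants `CC(=O)N[c:4]1[cH:2][cH:8][cH:5]o1` and `C[N:7]=[O:9]`, the reacting carbons C4 and C5 are the two ring atoms next to the furan oxygen. C4 carries the acetamido group, C5 a hydrogen. On the other molecule, N7 bears a methyl group and is doubly bonded to O9. As drawn in the product `CC(=O)N[C@:4]12[CH:2]=[CH:8][C@H:5](O1)[N:7](C)[O:9]2`, C5-N7 forms and C4-O9 forms, C8-C2 rises to a double bond, and N7-O9 drops to a single bond. At the transition state the reacting atoms form a ring of six atoms, and its shape is exo.

The forecaster reasoned that the nitrogen-oxygen pi bond is weak and low-lying, so that the nitroso partner should be a very reactive dienophile. It reasoned that the acetamido group, placed against the nitroso oxygen, would offer less direct help. For the reaction energy the forecaster argued that two new sigma bonds would be set against the lost pi bonds and the lost stabilisation of the furan ring. It thought that the weak nitrogen-oxygen single bond left in the bicyclic product should keep the energy release mild.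

As a convention for what comes next, energies are given in electronic energy at ωB97M-V/def2-TZVP//B3LYP-D3(BJ)/def2-SVP in the gas phase, unless something else is named, and a barrier is counted from the separated molecules. For this saddle point the calculation finds a barrier of 20.8 kcal/mol in electronic energy above the separated molecules at ωB97M-V/def2-TZVP//B3LYP-D3(BJ)/def2-SVP in the gas phase. The blind forecast of 14.0 kcal/mol for the barrier in electronic energy above the separated molecules at ωB97M-V/def2-TZVP//B3LYP-D3(BJ)/def2-SVP in the gas phase came out 6.8 kcal/mol too low. The product side comes out with a reaction energy of -9.7 kcal/mol in electronic energy between the separate, relaxed molecules of the two sides at ωB97M-V/def2-TZVP//B3LYP-D3(BJ)/def2-SVP in the gas phase. On the energy balance of the two sides, the blind forecast of -9.0 kcal/mol for the reaction energy in electronic energy between the separate, relaxed molecules of the two sides at ωB97M-V/def2-TZVP//B3LYP-D3(BJ)/def2-SVP in the gas phase came out 0.7 kcal/mol too high, which counts as a hit.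

The same geometries were also evaluated with other functionals: the barrier in electronic energy above the separated molecules in the gas phase, always with the saddle point and the minima on both sides as optimised at B3LYP-D3(BJ)/def2-SVP, comes to 14.1 kcal/mol at B3LYP-D3(BJ)/def2-SVP, 15.4 kcal/mol at PBE0-D3(BJ)/def2-TZVP, 18.6 kcal/mol at ωB97X-D/def2-SVP and 20.8 kcal/mol at ωB97M-V/def2-TZVP. Against the level of the geometry itself, going from B3LYP-D3(BJ)/def2-SVP to PBE0-D3(BJ)/def2-TZVP//B3LYP-D3(BJ)/def2-SVP, in electronic energy in the gas phase, raises the barrier, counted from the separated molecules, by 1.3 kcal/mol. Likewise, going from B3LYP-D3(BJ)/def2-SVP to ωB97X-D/def2-SVP//B3LYP-D3(BJ)/def2-SVP, in electronic energy in the gas phase, raises the barrier, counted from the separated molecules, by 4.5 kcal/mol.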